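How high is the barrier of this step, given that one saddle point can be quoted as several different numbers?

Let us begin with the drawing: `Br[C:4]#[N+:9][O-:8].C[C:6](C)=[CH:3]c1ccccc1>>C[C:6]1(C)[C:4](Br)=[N:9][O:8][C@H:3]1c1ccccc1`. C4 carries the bromine and is joined to N9, and N9 carries O8. On the other partner, C6 bears two methyl groups, while C3 bears one hydrogen and the phenyl ring. Two bonds form, C4-C6 and O8-C3, and the product is a five-membered ring.

The step drawn here, read from left to right, is a 1,3-dipolar cycloaddition of a nitrile oxide to an alkene.

From the structures one would expect the bromine on C4 and the methyl groups on C6 to come into close contact. The forecaster reasoned that C4 should be the electrophilic end and C3 the better nucleophilic site. The forecaster thought this arrangement would fight the polarity of the partners. It reasoned that the bromine should make the dipole reactive, and it judged the alkene electron-rich. The forecaster concluded that the barrier should stand above that of a terminal alkene. The forecaster reasoned that trading a carbon-carbon pi bond and a carbon-nitrogen pi bond for two sigma bonds should make the step strongly exothermic. It expected the quaternary carbon and the lost conjugation of the phenyl ring to temper that somewhat.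

Now to the energies. Unless something else is named, an energy here is an electronic energy at ωB97M-V/def2-TZVP on geometries from B3LYP-D3(BJ)/def2-SVP in the gas phase, and a barrier is counted from the separated molecules. On that convention the step has a barrier in electronic energy above the separated molecules at ωB97M-V/def2-TZVP//B3LYP-D3(BJ)/def2-SVP in the gas phase that comes to 12.7 kcal/mol. The blind forecast of 16.0 kcal/mol for the barrier in electronic energy above the separated molecules at ωB97M-V/def2-TZVP//B3LYP-D3(BJ)/def2-SVP in the gas phase was 3.3 kcal/mol too high.

Next, take one kind of energy after another. Zero-point energy is the vibrational energy that a molecule keeps even at absolute zero. With it the step has a barrier in electronic energy with zero-point energy above the separated molecules at ωB97M-V/def2-TZVP//B3LYP-D3(BJ)/def2-SVP in the gas phase that comes to 13.1 kcal/mol. Enthalpy brings a barrier in enthalpy above the separated molecules at ωB97M-V/def2-TZVP//B3LYP-D3(BJ)/def2-SVP in the gas phase that comes to 12.5 kcal/mol. The harmonic treatment of free energy yields a barrier in free energy (harmonic, 1 atm) above the separated molecules at ωB97M-V/def2-TZVP//B3LYP-D3(BJ)/def2-SVP in the gas phase that comes to 25.5 kcal/mol. Treating the low modes after Grimme yields a barrier in free energy (low modes after Grimme, 1 atm) above the separated molecules at ωB97M-V/def2-TZVP//B3LYP-D3(BJ)/def2-SVP in the gas phase that comes to 25.7 kcal/mol. Changing the standard state brings a barrier in free energy (harmonic, 1 M) above the separated molecules at ωB97M-V/def2-TZVP//B3LYP-D3(BJ)/def2-SVP in the gas phase that comes to 23.6 kcal/mol. The Grimme treatment in that standard state shows a barrier in free energy (low modes after Grimme, 1 M) above the separated molecules at ωB97M-V/def2-TZVP//B3LYP-D3(BJ)/def2-SVP in the gas phase that comes to 23.8 kcal/mol.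

So far every count has started from the separated molecules. What if it starts from the complex that the two partners form? The same saddle point then shows a barrier in electronic energy above the complex of the two partners at ωB97M-V/def2-TZVP//B3LYP-D3(BJ)/def2-SVP in the gas phase that comes to 17.4 kcal/mol. The harmonic treatment from that start yields a barrier in free energy (harmonic, 1 M) above the complex of the two partners at ωB97M-V/def2-TZVP//B3LYP-D3(BJ)/def2-SVP in the gas phase that comes to 20.8 kcal/mol. The Grimme treatment yields a barrier in free energy (low modes after Grimme, 1 M) above the complex of the two partners at ωB97M-V/def2-TZVP//B3LYP-D3(BJ)/def2-SVP in the gas phase that comes to 19.0 kcal/mol.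

Now to where the step leads. The path has a reaction energy in electronic energy between the minima at the two ends of the path at ωB97M-V/def2-TZVP//B3LYP-D3(BJ)/def2-SVP in the gas phase that comes to -53.1 kcal/mol. Its ends also show a reaction energy in electronic energy between the minima at the two ends of the path at B3LYP-D3(BJ)/def2-SVP in the gas phase that comes to -42.6 kcal/mol. The two sides have a reaction energy in electronic energy between the separate, relaxed molecules of the two sides at ωB97M-V/def2-TZVP//B3LYP-D3(BJ)/def2-SVP in the gas phase that comes to -58.5 kcal/mol. The blind forecast of -39.0 kcal/mol for the reaction energy in electronic energy between the separate, relaxed molecules of the two sides at ωB97M-V/def2-TZVP//B3LYP-D3(BJ)/def2-SVP in the gas phase was 19.5 kcal/mol too high.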